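`CCO[C@@H:4](C)[C:8](=O)[N:5]=[N+:3]=[N-:9]>>CCO[C@@H:4](C)[N:5]=[C:8]=O.[N:3]#[N:9]`

`COC[C@H:4](C)[C:8](=O)[N:5]=[N+:3]=[N-:9]>>COC[C@H:4](C)[N:5]=[C:8]=O.[N:3]#[N:9]`

One class holds both reactions shown: taken from left to right as drawn, either one is a Curtius rearrangement.

The single change between the two structures is the group on C4: an ethoxy group in the ethoxy member, a methoxymethyl group in the methoxymethyl member. On the left-hand side of each reaction stands one molecule, an acyl azide, in which C4 is bonded to the carbonyl carbon C8 and C8 to the chain of nitrogen atoms N5, N3 and N9, with N9 at its end. On the right-hand side stand two molecules: an isocyanate, with N5 between C4 and C8, and dinitrogen, made of N3 and N9. In both members the right-hand side has the new bond C4-N5, and C4-C8 and N5-N3 are gone. C8-N5, drawn single on the left-hand side, is double on the right-hand side; N3-N9, drawn double on the left-hand side, is triple on the right-hand side. The changed group stands on C4 on both sides, directly on an atom whose bonds change. In the ethoxy member its oxygen is bonded to C4; in the methoxymethyl member its methylene carbon is bonded to C4, and that carbon carries the oxygen.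

Reactants and products keep the structures optimised at B3LYP-D3(BJ)/def2-SVP, where their harmonic frequencies are computed as well; the level B3LYP-D3(BJ)/def2-SVP and the gas phase are common to the four reaction energies; lower means more negative or less positive, and a lower member is named only where the two differ by more than 1.0 kcal/mol; either member's reaction energy is a difference between the separate, relaxed molecules of the two sides: right-hand side less left-hand side; each free energy is that of ideal gases at 1 atm and 298.15 K; two product molecules have more free motion than the one reactant had, and only the free energy counts that gain of entropy. For the reaction energy in electronic energy the calculation returns -49.6 kcal/mol for the ethoxy member and -46.1 kcal/mol for the methoxymethyl member, so that the ethoxy member lies 3.5 kcal/mol lower. The ethoxy member has a reaction energy of -62.1 kcal/mol in free energy, the methoxymethyl member one of -58.1 kcal/mol; the ethoxy member's reaction energy is the lower of the two, by 4.0 kcal/mol. The methoxymethyl member's reaction energy less the ethoxy member's equals the energy of an exchange on paper, in which the methoxymethyl member's reaction runs forwards and the ethoxy member's backwards. Between electronic energy and free energy the shifts in reaction energy are -12.5 kcal/mol for the ethoxy member, -12.0 kcal/mol for the methoxymethyl member: the difference goes from +3.5 kcal/mol to +4.0 kcal/mol, a change of 0.5 kcal/mol. Within the class (297 counted pairs from 203 reactions), signs aside, the median is 12.7 kcal/mol for a reaction energy's shift and 0.4 kcal/mol for a difference's change, and 0.8 kcal/mol bounds the change in eight pairs out of ten; a lower member can be named in electronic energy in 148 pairs: in free energy the same member is lower in 126, the other in none, and the call is too close in 22; this pair was itself counted. If the pair is a new one of this class, take the difference as it stands in electronic energy and use that value in free energy: eight pairs out of ten stay within 0.8 kcal/mol; the lower member stays the lower in 126 of 148 pairs that can be ranked; single reaction energies are shifted at least twice as much, 12.7 kcal/mol against 0.4 kcal/mol in the median; whether the harmonic treatment is right in itself, these counts do not say. Carried over unchanged, this pair's difference would be off by 0.5 kcal/mol, within the 0.8 kcal/mol allowed; the ethoxy member stays the lower member, in electronic energy and in free energy.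

How often such an estimate holds was counted on some computed cases of the class; for further cases it may hold less often.

B3LYP-D3(BJ)/def2-SVP puts the electronic reaction energies too high: on the same geometries ωB97M-V/def2-TZVP gives -58.9 kcal/mol for the ethoxy member and -55.1 kcal/mol for the methoxymethyl member.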